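`O=[C:3]=[C:9](F)F.CO[C:8]#[CH:5]>>CO[C:8]1=[CH:5][C:9](F)(F)[C:3]1=O`

`O=[C:3]=[C:9](F)F.CC(C)(C)[C:8]#[CH:5]>>CC(C)(C)[C:8]1=[CH:5][C:9](F)(F)[C:3]1=O`

Taken from left to right as drawn, each of the two reactions is a [2+2] cycloaddition of a ketene with an alkyne to a cyclobutenone.

The ketene on the left-hand side is the same in both members: C3 bears the oxygen and is doubly bonded to C9, and C9 bears two fluorine atoms. Beside it stands a terminal alkyne, whose triple bond joins C8 to C5, with C5 bearing the hydrogen. The right-hand side of each reaction is one molecule, with a four-membered ring made up of C3, C9, C5 and C8. This ring has two bonds that the left-hand side lacks: C9-C5 and C3-C8 are new. No pair of atoms loses its connection outright; C9-C3 drops to a single bond, and C8-C5 drops from a triple to a double bond. The one group changed from member to member stands on C8: a methoxy group, attached through its oxygen, in the methoxy member, and a tert-butyl group, attached through its quaternary carbon, in the tert-butyl member. On the left-hand side C8 is an end of the triple bond; on the right-hand side it is a ring atom bonded to C3 and doubly bonded to C5. On each side the group sits on an atom whose bonds change, with C5 next to that atom; C3 is next to it on the right-hand side alone, and C9 stands further off.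

Structures are not part of the comparison: reactants and products are the gas-phase ones in both media; what is compared throughout is the electronic reaction energy at B3LYP-D3(BJ)/def2-SVP; lower means further towards the negative; at 1.0 kcal/mol or less apart, two reaction energies are too close to call; both reaction energies are defined alike: the difference between the separate, relaxed molecules of the two sides, with the left-hand side subtracted.

In the gas phase the methoxy member shows a reaction energy of -84.2 kcal/mol, the tert-butyl member one of -75.0 kcal/mol; the two differ by 9.2 kcal/mol, with the methoxy member the lower.

The reaction energies in a conductor-like polarizable continuum model of toluene are -84.4 kcal/mol (the methoxy member) and -75.5 kcal/mol (the tert-butyl member): a difference of 8.9 kcal/mol, and the methoxy member lies lower.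

Subtracting the methoxy member's reaction energy from the tert-butyl member's gives the energy of a formal exchange: the tert-butyl member's reaction forwards, the methoxy member's backwards.

Between the gas phase and the conductor-like model of toluene the shifts in reaction energy are -0.2 kcal/mol for the methoxy member, -0.5 kcal/mol for the tert-butyl member; with its sign, the difference is +9.2 kcal/mol before and +8.9 kcal/mol after the change, 0.3 kcal/mol apart.

For 83 counted pairs from 74 reactions of the class, this change of medium shifts a reaction energy by 0.5 kcal/mol and the difference within a pair by 0.4 kcal/mol, median sizes; in eight pairs out of ten the difference changes by at most 0.9 kcal/mol; 77 pairs can be ranked in the gas phase, and in the conductor-like model of toluene the ranking is unchanged in 73, reversed in none and lost, as too close, in 4; the pairs counted for the class include this pair.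

If a further pair from the class is to be judged, estimate the difference in the conductor-like model of toluene by the one in the gas phase; eight times out of ten the two lie within 0.9 kcal/mol; of the 77 ranked pairs the ranking survives in 73; a difference changes by 0.4 kcal/mol in the median, a reaction energy on its own shifts by 0.5 kcal/mol: more, though not twice as much; agreement between the two settings is counted; the accuracy of the continuum model is a separate matter.

Carried over unchanged, this pair's difference would be off by 0.3 kcal/mol, within the 0.9 kcal/mol allowed; the methoxy member stays the lower member, in the gas phase and in the conductor-like model of toluene.

How often such an estimate holds was counted on some computed cases of the class; for further cases it may hold less often.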